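`Fc1ccccc1[C@@H:1]([CH3:6])[O:8][CH:7]=[O:5]>>Fc1ccccc1[CH:1]=[CH2:6].[O:8]=[CH:7][OH:5]`

`c1cc([C@@H:1]([CH3:6])[O:8][CH:7]=[O:5])ccn1>>c1cc([CH:1]=[CH2:6])ccn1.[O:8]=[CH:7][OH:5]`

Each of the two reactions drawn here, read from left to right, is an ester pyrolysis (syn elimination of an acid from a carboxylic or carbonic ester).

Both the 2-fluorophenyl member and the 4-pyridyl member share one reacting core: the formate ester of a secondary alcohol. In each, C1 is a stereocentre that carries one hydrogen, the methyl carbon C6, the ester oxygen O8 and an aromatic ring. O8 is bonded to the formyl carbon C7, and C7 carries the carbonyl oxygen O5. H6 is one of the three hydrogens on C6. The drawn change is the same in both reactions: the H6-O5 bond forms, while the H6-C6 bond and the C1-O8 bond break. C6-C1 rises to a double bond, O8-C7 rises to a double bond, and C7-O5 drops to a single bond. At the transition state the reacting atoms form a ring of six atoms. The one group that is changed is the aromatic ring on C1, an atom that loses a bond. The 2-fluorophenyl member has a benzene ring with fluorine on the carbon next to the ring carbon bonded to C1. The 4-pyridyl member has a pyridine ring with its nitrogen opposite the ring carbon bonded to C1. The products are formic acid in both reactions and, from each member, the alkene that bears its own ring on C1.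

Each structure is the one optimised at B3LYP-D3(BJ)/def2-SVP, whatever the level of its energy; two barriers that lie 1.0 kcal/mol or less apart count as too close to call; the kind of energy and the medium stay the same throughout: electronic energy, in the gas phase; both members' barriers are counted from the reactant at its lowest located minimum.

At B3LYP-D3(BJ)/def2-SVP the barrier is 43.5 kcal/mol for the 2-fluorophenyl member and 44.9 kcal/mol for the 4-pyridyl member; the gap is 1.4 kcal/mol, and the lower barrier is the 2-fluorophenyl member's.

At B3LYP-D3(BJ)/def2-TZVP the calculation gives 41.8 kcal/mol for the 2-fluorophenyl member and 43.7 kcal/mol for the 4-pyridyl member: the 2-fluorophenyl member has the lower barrier, by 1.9 kcal/mol.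

Set against B3LYP-D3(BJ)/def2-SVP, B3LYP-D3(BJ)/def2-TZVP moves the 2-fluorophenyl member's barrier by -1.7 kcal/mol and the 4-pyridyl member's by -1.2 kcal/mol; with its sign, as the 4-pyridyl member's barrier less the 2-fluorophenyl member's, the gap reads +1.4 kcal/mol and then +1.9 kcal/mol: a move of 0.5 kcal/mol.

For the 157 pairs counted in this class, which 169 reactions make up, barriers move by 1.2 kcal/mol in the median, gaps by 0.5 kcal/mol, each taken without its sign; in eight of ten pairs the gap moves by 1.2 kcal/mol at most; among the 105 pairs with a called gap at B3LYP-D3(BJ)/def2-SVP the order is the same at B3LYP-D3(BJ)/def2-TZVP for 94, the other way round for none and too close to call for 11; this pair is among those counted.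

Should a further pair of this class come up, the estimate of the gap at B3LYP-D3(BJ)/def2-TZVP is the gap at B3LYP-D3(BJ)/def2-SVP, to within 1.2 kcal/mol in eight cases of ten; against a gap's 0.5 kcal/mol, a barrier's own median move is 1.2 kcal/mol: twice as much or more; none of these numbers says how accurate either level is.

This pair's own move of the gap, 0.5 kcal/mol, lies within the 1.2 kcal/mol that covers eight cases of ten; the order of the two holds, with the 2-fluorophenyl member the lower at B3LYP-D3(BJ)/def2-SVP as at B3LYP-D3(BJ)/def2-TZVP.

How often such an estimate holds was counted on some computed cases of the class; for further cases it may hold less often.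

B3LYP-D3(BJ)/def2-TZVP puts the barriers too low: on the same geometries ωB97M-V/def2-TZVP gives 49.6 kcal/mol for the 2-fluorophenyl member and 50.9 kcal/mol for the 4-pyridyl member.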